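The bonds to be made and broken are read off `CC(C)CC[S@H+:2][SiH2-:5]>>CC(C)CC[S:2][SiH3:5]`: Si5-H2 forms and S2-H2 breaks. As drawn, from left to right, this step is a shift of a hydrogen from sulfur to silicon in the Lewis adduct of a silylene with a single thiol molecule, the second half of the insertion into the S-H bond, computed in the gas phase. The reactant, `CC(C)CC[SH+:2][SiH2-:5]`, is neutral overall and is drawn with two separated formal charges, a plus on S2 and a minus on Si5. S2 has three bonds and a lone pair in this drawing, and H2 is the one hydrogen on it. An isopentyl chain is the carbon group on S2. The drawing also gives S2 a defined configuration, which makes it a stereocentre on the reactant side. Si5 has three bonds and a lone pair, and two of those bonds go to hydrogens. The product, `CC(C)CC[S:2][SiH3:5]`, is an isopentyl silyl sulfide, and its drawing carries no formal charge and no stereodescriptor. S2 has two bonds there and keeps two lone pairs in the drawing. Si5 has four bonds and no lone pair, and H2 is one of the three hydrogens on it. In this class one molecule becomes another; everything here is at B3LYP-D3(BJ)/def2-SVP in the gas phase, the geometries and harmonic frequencies too; both reaction energies are taken between the reactant and the product, each at its lowest located minimum, the reactant side's energy being taken off the product side's; the free energies refer to 298.15 K and to ideal gases at 1 atm each; by the entropy term is meant minus the temperature times the step's change of entropy: plus where entropy falls, minus where it rises. The correction of this step is +1.4 kcal/mol: its reaction energy is -43.8 kcal/mol in electronic energy and -42.4 kcal/mol in free energy. As many molecules come out as went in, so free motion is neither won nor lost to speak of: the entropy term alone comes to +0.9 kcal/mol; beside the entropy term stands +0.5 kcal/mol of zero-point energy and thermal enthalpy. Taking every class together, over 17,607 computed steps in which one molecule becomes another, none larger than 26 non-hydrogen atoms, +0.1 kcal/mol is the median correction, and from -1.6 kcal/mol to +3.1 kcal/mol lie four in five; for a step whose class is not counted, that gives the rule by the count of molecules: the electronic reaction energy as it stands, margin 3.0 kcal/mol. +1.3 kcal/mol is the median correction of 141 counted steps of this one class; four in five of them lie from +0.5 kcal/mol to +2.2 kcal/mol; the step told here stands inside that range. The reaction energy in free energy of a further step of this class is estimated as its electronic reaction energy plus 1.3 kcal/mol, the margin being 0.9 kcal/mol, that range's farthest reach from its median, which covers at least four in five of the counted steps; neither margin says how accurate a reaction energy is at this level: each measures the spread of the correction; a class whose margin is over half of its median (0.9 kcal/mol on 1.3 kcal/mol) settles the correction's sign in four cases of five and leaves its size between +0.5 kcal/mol and +2.2 kcal/mol: the sign carries over, the amount does not. Worked on this step, the rule by the count of molecules keeps -43.8 kcal/mol; the calculation has -42.4 kcal/mol; the two lie 1.4 kcal/mol apart, inside the count's margin of 3.0 kcal/mol. By the class's rule the estimate is -43.8 kcal/mol plus 1.3 kcal/mol, or -42.5 kcal/mol: a gap of 0.1 kcal/mol to the computed -42.4 kcal/mol, inside that rule's margin of 0.9 kcal/mol; of the two the class's rule lands nearer.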